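`COC(=O)C[c:8]1[n:2][n:6][n:1](-c2ccccc2)[n:5]1`

C8-N2 and N1-N6 have to break, and C8-N5 and N6-N2 have to gain bond order, all in `COC(=O)C[c:8]1[n:2][n:6][n:1](-c2ccccc2)[n:5]1>>COC(=O)C[C:8]#[N+:5][N-:1]c1ccccc1.[N:2]#[N:6]`. As drawn, from left to right, this step is a loss of dinitrogen from a 2,5-disubstituted tetrazole to a nitrile imine.

Notes for later, reading the structures atom by atom. The reactant `COC(=O)C[c:8]1[n:2][n:6][n:1](-c2ccccc2)[n:5]1` holds a five-membered ring of four nitrogens and one carbon. Walking round that ring from the carbon gives C8, N2, N6, N1, N5, and then back to C8. N2 and N6 are neighbours: N2 is tied to C8 on its other side, and N6 is tied to N1 on its other side. Breaking C8-N2 and N1-N6 therefore cuts the ring in two places, and the N2 and N6 pair leaves as `[N:2]#[N:6]`. N6-N2 is drawn as a triple bond in that small molecule.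

The other product, `COC(=O)C[C:8]#[N+:5][N-:1]c1ccccc1`, keeps the remaining three ring atoms as an open chain running C8, N5, N1. C8-N5 is drawn as a triple bond there. N5 carries a formal plus charge and N1 a formal minus charge, while the reactant and dinitrogen are drawn with no formal charges at all. N5 stays attached to both of its old ring neighbours, C8 and N1. No outside partner comes in: one molecule goes in, two come out, and every atom of the products is already present in the reactant.

Now the groups at the reacting atoms. N1 bears a phenyl group directly, on both sides of the arrow. C8 bears a methylene group, and that methylene carries a methyl ester group, which puts the carbonyl carbon of the ester two bonds from C8. N2, N6 and N5 bear no group at all. The substituted atoms are thus the two ends of the open chain, C8 and N1, and each of them gives up one ring bond here. The pair that leaves carries nothing. The phenyl group, the methylene and the ester group have no bond among those that change, and they come through as drawn.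

At B3LYP-D3(BJ)/def2-SVP in the gas phase: electronic energies, counted from the minimum at the reactant end of the path; a bond's progress is the share made of its change in Wiberg bond order between the path's two ends. 39.5 kcal/mol up to the saddle point, +17.4 kcal/mol from end to end of the path. The saddle point has C8-N2 at 1.78 Å (bond order 0.53) and N1-N6 at 2.22 Å (bond order 0.29). At the saddle point the two breaking bonds have come 69% of their way on the mean; its class, 74 steps computed alike, has a median of 68%, with eight of ten from 67% to 71%: this step lies inside that span. Of these steps the half with a reaction energy of +20.4 kcal/mol or under has its saddle points at a median of 68%, the other half at 69%: in this class the two halves do not part clearly; this step is of the less uphill half. Its class beside two others computed alike, in the order of their median reaction energies; each gives that median and the median of how far the bonds have come at the saddle points: 166 steps of the kind a 1,3-dipolar cycloaddition of a nitrile ylide to an alkene: -61.9 kcal/mol, 23%; 32 steps of the kind a cycloreversion of a primary ozonide to a carbonyl oxide and a carbonyl compound: -10.1 kcal/mol, 54%; this step's own class, 74 steps: +20.4 kcal/mol, 68%. At the more reliable ωB97M-V/def2-TZVP the median reaction energy for the 1,3-dipolar cycloaddition of a nitrile ylide to an alkene would be about -70 kcal/mol in place of -61.9 kcal/mol.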